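`Cl[C:1]#[N+:7][O-:5].COC(=O)[C:3](SC)=[CH2:8]`

The bonds to be made are C1-C3 and O5-C8, and you can read them off the reaction as drawn: `Cl[C:1]#[N+:7][O-:5].COC(=O)[C:3](SC)=[CH2:8]>>COC(=O)[C@@:3]1(SC)[C:1](Cl)=[N:7][O:5][CH2:8]1`. As drawn, from left to right, this step is a 1,3-dipolar cycloaddition of a nitrile oxide to an alkene.

What are the two molecules? On the left stands the nitrile oxide `[O-:5][N+:7]#[C:1]Cl`. Its reacting chain runs C1, N7, O5. C1 is triply bonded to N7, N7 carries the formal positive charge, and O5, at the end of the chain, carries the formal negative charge. What sits on C1? One chlorine atom, and that is its one substituent.

Beside it stands the alkene `[CH2:8]=[C:3](SC)C(=O)OC`, with C3 and C8 joined by the double bond. C8 is a methylene end: two hydrogens and nothing else. C3 bears both groups of the molecule, a methylthio group bound through its sulfur and a methyl ester group bound through its carbonyl carbon.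

Which end meets which? C1, the carbon with the chlorine, bonds to C3, the carbon with the sulfur and the ester group. O5 bonds to C8, the methylene end.

And what has to be broken? As drawn, no bond is cut outright. C3-C8 drops to a single bond. C1-N7, a triple bond on the left, stands as a double bond on the right. N7 and O5 stay joined, and the two formal charges are gone from the drawing.

Now walk round the product `COC(=O)[C@:3]1(SC)[CH2:8][O:5][N:7]=[C:1]1Cl`: from C3 to C1, on to N7 and O5, then to C8 and back to C3. That makes a ring of five atoms. C1 keeps its chlorine and now has C3 as a neighbour. C8 keeps its two hydrogens and stands between O5 and C3. C3 has no hydrogen: its four bonds go to C1, to C8, to the sulfur and to the carbonyl carbon of the ester group.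

Between the two ends of the path lies the saddle point, where the reacting atoms form a ring of five atoms. How far have C1-C3 and O5-C8 come there?

Energies are electronic, at B3LYP-D3(BJ)/def2-SVP in the gas phase, counted from the complex of the two partners; how far a bond has come means the share made of its change in Wiberg bond order between the path's two ends. This step's barrier is 13.5 kcal/mol and its reaction energy -40.2 kcal/mol. The saddle point in numbers: C1-C3 2.29 Å (bond order 0.24) and O5-C8 2.23 Å (bond order 0.26). On the mean the two forming bonds have come 26% of their way at the saddle point; the 1,461 steps of its class computed alike show a median of 26%, eight of ten between 21% and 31%: this step lies inside that span. Up to a reaction energy of -34.6 kcal/mol, their median, these steps make up the more downhill half, with saddle points at a median of 24%; the other half at 29%: in this class the bonds have come less far at the saddle points of the more downhill steps; this step is of the more downhill half. Over 87 classes computed alike the classes' saddle points lie at a median of 27% in the most downhill third of the classes, by their median reaction energies (-107.9 kcal/mol to -31.5 kcal/mol), of 39% in the middle third and of 51% in the third at the uphill end (-9.5 kcal/mol to +39.7 kcal/mol); this step's class, at -34.6 kcal/mol, stands in the first third; for related steps textbooks know this direction, the more downhill the earlier the saddle point, as the Hammond postulate. Within 5 points of the median of this step's class: there lie eight of ten or more of its steps, and so much a next step of the class has to allow for; less far the more downhill that next step is. For steps of this kind the more reliable ωB97M-V/def2-TZVP puts the reaction energy about 10 kcal/mol lower than B3LYP-D3(BJ)/def2-SVP does, which would make it about -50 kcal/mol for this step. At ωB97M-V/def2-TZVP the median reaction energy for this step's class would be about -45 kcal/mol in place of -34.6 kcal/mol.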